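`CCOC[CH2:1][N+:7]#[C-:2]`

Bonds to track: C1-C2 forms and C1-N7 breaks. Reading `CCOC[CH2:1][N+:7]#[C-:2]`, C1 is the methylene carbon at the end of the ethoxyethyl chain, and it is bonded to N7. N7 carries the formal plus charge. C2 is the terminal carbon, carries the formal minus charge and is joined to N7 by a triple bond. In `CCOC[CH2:1][C:2]#[N:7]`, C1 is bonded to C2, the triple bond between C2 and N7 is still there, and both formal charges are gone. So C1 changes partner, from N7 to C2, and the ethoxy end of the chain stays as drawn.

The step drawn here, read from left to right, is a rearrangement of an isocyanide to a nitrile.

The saddle point and the minima on both sides were optimised at B3LYP-D3(BJ)/def2-SVP, and every other level below is a single point on those geometries. Three things are open for me. How high is the saddle point above the reactant? How far apart in energy do the two sides lie? And how much do those numbers differ from level to level?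

Convention for these notes: unless something else is named, an energy here is an electronic energy at B3LYP-D3(BJ)/def2-SVP in the gas phase, and a barrier is counted from the reactant at its lowest located minimum.

On the optimised structures, the step faces a barrier in electronic energy above the reactant at its lowest located minimum at B3LYP-D3(BJ)/def2-SVP in the gas phase that comes to 44.6 kcal/mol. Between its two sides the calculation finds a reaction energy of -20.5 kcal/mol in electronic energy between the separate, relaxed molecules of the two sides at B3LYP-D3(BJ)/def2-SVP in the gas phase.

Now the single points, taking M06-2X/def2-TZVP up to start with. The same step now has a barrier in electronic energy above the reactant at its lowest located minimum at M06-2X/def2-TZVP//B3LYP-D3(BJ)/def2-SVP in the gas phase that comes to 40.8 kcal/mol. For the two sides, the result is a reaction energy of -20.5 kcal/mol in electronic energy between the separate, relaxed molecules of the two sides at M06-2X/def2-TZVP//B3LYP-D3(BJ)/def2-SVP in the gas phase. Going from B3LYP-D3(BJ)/def2-SVP to M06-2X/def2-TZVP//B3LYP-D3(BJ)/def2-SVP, in electronic energy in the gas phase, lowers the barrier, counted from the reactant at its lowest located minimum, by 3.8 kcal/mol.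

Next on my list is ωB97M-V/def2-TZVP. The saddle point then stands at a barrier in electronic energy above the reactant at its lowest located minimum at ωB97M-V/def2-TZVP//B3LYP-D3(BJ)/def2-SVP in the gas phase that comes to 39.4 kcal/mol. The two sides come out with a reaction energy of -21.0 kcal/mol in electronic energy between the separate, relaxed molecules of the two sides at ωB97M-V/def2-TZVP//B3LYP-D3(BJ)/def2-SVP in the gas phase. Going from B3LYP-D3(BJ)/def2-SVP to ωB97M-V/def2-TZVP//B3LYP-D3(BJ)/def2-SVP, in electronic energy in the gas phase, lowers the barrier, counted from the reactant at its lowest located minimum, by 5.2 kcal/mol.

One single point remains. Here the step has a barrier in electronic energy above the reactant at its lowest located minimum at ωB97X-D/def2-TZVP//B3LYP-D3(BJ)/def2-SVP in the gas phase that comes to 41.9 kcal/mol. Its two sides are separated by a reaction energy of -21.6 kcal/mol in electronic energy between the separate, relaxed molecules of the two sides at ωB97X-D/def2-TZVP//B3LYP-D3(BJ)/def2-SVP in the gas phase. Going from B3LYP-D3(BJ)/def2-SVP to ωB97X-D/def2-TZVP//B3LYP-D3(BJ)/def2-SVP, in electronic energy in the gas phase, lowers the barrier, counted from the reactant at its lowest located minimum, by 2.7 kcal/mol.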